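One partner, `c1ccc([C:5]#[N+:6][S-:7])cc1`, is a chain of three atoms: C5 carries the phenyl ring and is joined to N6, and N6 is joined to S7. As drawn, N6 bears the formal positive charge and S7 the formal negative one. The other partner, `CO/[CH:2]=[CH:3]/C`, has a double bond between C2 and C3. C2 carries the methoxy group and one hydrogen, and C3 carries the methyl group and one hydrogen.

Each end of the chain can meet either end of the double bond, and this gives a fork with two orientations. On the methoxy-bearing carbon at carbon path, drawn `c1ccc([C:5]#[N+:6][S-:7])cc1.CO/[CH:2]=[CH:3]/C>>CO[C@H:2]1[C:5](c2ccccc2)=[N:6][S:7][C@@H:3]1C`, C5-C2 forms and S7-C3 forms. On the methoxy-bearing carbon at sulfur path, drawn `c1ccc([C:5]#[N+:6][S-:7])cc1.CO/[CH:2]=[CH:3]/C>>CO[C@H:2]1[S:7][N:6]=[C:5](c2ccccc2)[C@@H:3]1C`, C5-C3 forms and S7-C2 forms. Each product, `CO[C@H:2]1[C:5](c2ccccc2)=[N:6][S:7][C@@H:3]1C` and `CO[C@H:2]1[S:7][N:6]=[C:5](c2ccccc2)[C@@H:3]1C`, holds a five-membered ring with the phenyl group on a carbon doubly bonded to nitrogen. On both paths C2-C3 drops to a single bond. C5-N6, drawn as a triple bond on the reactant side, is drawn as a double bond on both product sides.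

From these structures the forecaster reasoned that the empty orbital of the chain would be concentrated on C5. It reasoned that the sulfur would be the better donor. The forecaster expected the oxygen lone pair to push density onto C3. C2 was thought to accommodate positive charge best, and the forecaster reasoned that the adjacent oxygen would stabilise it by donation. The forecaster pictured C5 attacking C3 and the sulfur then closing onto C2. The opposite orientation would be a mismatch in both electronic terms, and it would forfeit the stabilisation of the developing positive charge. The forecaster expected that the methoxy-bearing carbon at sulfur path would have the lower barrier, and it guessed a size for the gap.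

For the energies from here on, the level is ωB97M-V/def2-TZVP//B3LYP-D3(BJ)/def2-SVP in the gas phase, the energies are given in electronic energy and a barrier is counted from the separated molecules, unless something else is named. Turning to the two barriers, the blind forecast that the methoxy-bearing carbon at sulfur path would have the lower barrier holds: the barrier in electronic energy above the separated molecules at ωB97M-V/def2-TZVP//B3LYP-D3(BJ)/def2-SVP in the gas phase on the methoxy-bearing carbon at carbon path, 13.2 kcal/mol, is higher than that on the methoxy-bearing carbon at sulfur path, 9.8 kcal/mol. The blind forecast of 3.0 kcal/mol for the gap by which the methoxy-bearing carbon at sulfur path would lie below the other, both barriers taken in electronic energy above the separated molecules at ωB97M-V/def2-TZVP//B3LYP-D3(BJ)/def2-SVP in the gas phase, came out 0.4 kcal/mol too small, which counts as a hit.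

For the saddle points that come next, bond orders are Wiberg bond orders in the IAO basis and charges are IAO charges, at B3LYP-D3(BJ)/def2-SVP. One saddle point shows C5-C2 at 2.18 Å and S7-C3 at 2.71 Å at the transition state of the methoxy-bearing carbon at carbon path. The other shows C5-C3 at 2.23 Å and S7-C2 at 2.97 Å at the transition state of the methoxy-bearing carbon at sulfur path. The transition state is early in both paths.

With both saddle points in view, the methoxy-bearing carbon at sulfur path is favoured over the methoxy-bearing carbon at carbon path, of the paths computed, and the barrier in electronic energy above the separated molecules at ωB97M-V/def2-TZVP//B3LYP-D3(BJ)/def2-SVP in the gas phase of the methoxy-bearing carbon at sulfur path lies 3.4 kcal/mol below that of the methoxy-bearing carbon at carbon path. Beside these figures stands a second pair of barriers: the barrier in electronic energy above the separated molecules at B3LYP-D3(BJ)/def2-SVP in the gas phase on the methoxy-bearing carbon at sulfur path, 4.3 kcal/mol, is lower than that on the methoxy-bearing carbon at carbon path, 7.9 kcal/mol. At the product end of both paths, the reaction energy in electronic energy between the separate, relaxed molecules of the two sides at ωB97M-V/def2-TZVP//B3LYP-D3(BJ)/def2-SVP in the gas phase on the methoxy-bearing carbon at sulfur path, -50.9 kcal/mol, is lower than that on the methoxy-bearing carbon at carbon path, -48.4 kcal/mol.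

What remains is the distribution of charge across the two saddle points. At C5, the atom that carries the phenyl ring, the charge on C5 at the transition state of the methoxy-bearing carbon at carbon path, 0.09 e, and that at the transition state of the methoxy-bearing carbon at sulfur path, 0.11 e, are about the same. At the sulfur terminus, the charge on S7 at the transition state of the methoxy-bearing carbon at carbon path, 0.01 e, is more positive than that at the transition state of the methoxy-bearing carbon at sulfur path, -0.07 e. Does the charge on S7 at the transition state go along with the barrier here?

In this pair the lower barrier in electronic energy above the separated molecules at ωB97M-V/def2-TZVP//B3LYP-D3(BJ)/def2-SVP in the gas phase goes with the more negative charge on S7 at the transition state.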